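`CC(C)[C@@:4](C)([CH3:3])[O:8][CH:6]=[O:9]`

Study note on one step. C4 carries a methyl group, an isopropyl group, the methyl carbon C3 and the ester oxygen O8, and O8 leads to the formyl carbon C6, which holds its own hydrogen and the carbonyl oxygen O9: `CC(C)[C@@:4](C)([CH3:3])[O:8][CH:6]=[O:9]>>CC(C)[C:4](C)=[CH2:3].[O:8]=[CH:6][OH:9]`. As drawn, from left to right, this step is an ester pyrolysis (syn elimination of an acid from a carboxylic or carbonic ester). On the left stands one molecule, the formate ester `CC(C)[C:4](C)([CH3:3])[O:8][CH:6]=[O:9]`. On the right stand two: the alkene `[CH2:3]=[C:4](C)C(C)C`, with its methylene end at C3, and formic acid `[O:8]=[CH:6][OH:9]`. New on the product side is the H3-O9 bond. Gone are the H3-C3 bond and the C4-O8 bond. H3 passes from C3 to O9. C3-C4 rises to a double bond, O8-C6 rises to a double bond, and C6-O9 drops to a single bond. O9, the carbonyl oxygen of the ester, is the hydroxyl oxygen of the acid, and O8, the ester oxygen, is the carbonyl oxygen of the acid. C3 bears three hydrogens in the ester, H3 among them, and two in the alkene. Electronic energies in the gas phase are used throughout; a reaction energy is the difference between the separate, relaxed molecules of the two sides; only the level of the energy changes: the geometries are those of B3LYP-D3(BJ)/def2-SVP. For this step the calculation gives a reaction energy of 20.6 kcal/mol at B3LYP-D3(BJ)/def2-SVP and of 18.4 kcal/mol at ωB97M-V/def2-TZVP; the shift is -2.2 kcal/mol. Over 220 counted steps of this class, the median shift is -2.0 kcal/mol and eight of ten fall between -3.3 kcal/mol and -0.9 kcal/mol; this step is among those counted and lies inside that span. For a further step in this class, the class's rule gives its reaction energy at ωB97M-V/def2-TZVP as the one at B3LYP-D3(BJ)/def2-SVP less 2.0 kcal/mol; the margin is 1.3 kcal/mol, that span's farthest reach from its median; that margin is on the change of level alone. For this step the rule yields 20.6 kcal/mol less 2.0 kcal/mol, that is 18.6 kcal/mol; at ωB97M-V/def2-TZVP the calculation gives 18.4 kcal/mol, a gap of 0.2 kcal/mol, inside the margin.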